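Take a look at the groups first, everyone: `CCC[C:2]#[N+:8][S-:5].c1coc([CH:4]=[CH2:7])c1>>CCC[C:2]1=[N:8][S:5][CH2:7][C@H:4]1c1ccco1`. On the left you have a chain of three atoms, C2, N8 and S5, with a triple bond between C2 and N8. Where are the formal charges? There is a plus on N8 and a minus on S5. What sits on C2? A propyl group. S5 carries no substituent at all; it is the open end of the chain.

Now the second partner, which is a vinyl group on a furan ring. C4 is the inner vinyl carbon: it carries one hydrogen and is bonded to the furan ring at the carbon next to the ring oxygen. C7 is the outer carbon, a methylene end with two hydrogens.

What do you need to reach the right-hand side? Read it off the drawing. C2 is now bonded to C4, and S5 is bonded to C7, so two new bonds form, one at each end of the chain. Which end meets which, then? The carbon with the propyl group meets the carbon with the furan ring, and the sulfur meets the methylene end.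

Count the new ring in the product as drawn: five atoms, namely three carbons, one nitrogen and one sulfur. The formal charges are gone from the drawing. Does anything leave? No, every atom of both partners appears in the product, so you are looking at an addition. The propyl group and the furan ring come through as drawn. C4 now carries a hydrogen, the furan ring, C2 and C7, and the product is drawn with one configuration at that centre.

So how high is the pass between these structures?

No structure was relaxed in a solvent: each number there rests on single points at the gas-phase geometries and is set against the gas phase; energies are electronic, at B3LYP-D3(BJ)/def2-SVP, the barrier counted from the complex of the two partners; 0.5 kcal/mol or less counts as about the same.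

The calculation arrives at a barrier of 12.6 kcal/mol in the gas phase.

In acetonitrile the conductor-like model raises the barrier by 1.8 kcal/mol and SMD raises it by 1.6 kcal/mol.

In toluene the conductor-like model raises the barrier by 0.9 kcal/mol and SMD raises it by 1.0 kcal/mol.

In the conductor-like model the barrier comes out 0.9 kcal/mol higher in acetonitrile than in toluene.

Charges are IAO charges.

The labelled atoms are C2, the carbon bearing the propyl group; N8, the nitrogen; S5, the sulfur at the end of the chain; C4, the vinyl carbon on the furan ring; and C7, the methylene end: at them C2-C4 and S5-C7 form, C2-N8 drops to a double bond and C4-C7 drops to a single bond.

At the transition state the labelled atoms bear about as much charge, signs aside, as at the reactant end of the path.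

In every 100 steps computed alike whose labelled atoms bear about as much charge, signs aside, at the transition state, acetonitrile in the conductor-like model lowers the barrier in 48, raises it in 17 and leaves it about the same in 35: this step belongs to the 17 with the higher barrier; in SMD acetonitrile raises this step's barrier.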